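Which groups sit on the atoms that react here, and what do the two molecules look like on either side of the arrow?

Read the groups off the drawing, `C/[CH:4]=[CH:8]/[CH-:2][N+:9]#[C:3]c1ccc([N+](=O)[O-])cc1>>C[C@@H:4]1[CH:8]=[CH:2][N:9]=[C:3]1c1ccc([N+](=O)[O-])cc1`: a methyl group sits on C4, and a para-nitrophenyl group sits on C3. As drawn, from left to right, this step is a 1,5-electrocyclisation of a C-vinyl nitrile ylide.

Take the left side atom by atom. Apart from its benzene ring, the molecule is an open chain. C4 carries its methyl group and one hydrogen and is doubly bonded to C8, which also carries one hydrogen. C8 is singly bonded to C2, a carbon with one hydrogen and the formal negative charge. C2 is bonded to N9, the atom with the formal positive charge, and N9 is joined to C3 by a triple bond.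

The right side holds a new ring of five atoms, four carbons and one nitrogen, beside the benzene ring. One bond is new there: C3-C4 forms and closes the ring. No bonded pair of the left side comes apart. C4-C8 drops to a single bond, and C2-C8 rises to a double bond. C3-N9, a triple bond on the left, is a double bond on the right. C2 and N9 carry no formal charge on the right. C4 has four different partners there, namely its methyl group, its hydrogen, C8 and C3, and it is drawn as a stereocentre. C3 is bonded to three partners: the para-nitrophenyl group, N9 and C4.

A reaction energy is the difference between the reactant and the product, each at its lowest located minimum; the geometries come from B3LYP-D3(BJ)/def2-SVP and stay the same at both levels; all energies are electronic energies in the gas phase. This step's reaction energy is -45.2 kcal/mol at M06-2X/def2-TZVP and -50.2 kcal/mol at ωB97M-V/def2-TZVP: a shift of -5.0 kcal/mol. Over 145 counted steps of this class, the same change of level shifts the reaction energy by -3.9 kcal/mol in the median, by -4.3 kcal/mol to -3.1 kcal/mol in eight of ten; this step is among those counted and lies under that span. Given a further step of the class, the estimate of the reaction energy at ωB97M-V/def2-TZVP is the value at M06-2X/def2-TZVP less 3.9 kcal/mol, with a margin of 0.8 kcal/mol, that span's farthest reach from its median; the margin tells how well the one level can stand in for the other in this class, not how accurate either is. For this step the rule yields -45.2 kcal/mol less 3.9 kcal/mol, that is -49.1 kcal/mol, where ωB97M-V/def2-TZVP gives -50.2 kcal/mol, a gap of 1.1 kcal/mol, outside the margin; the rule aside, 5.0 kcal/mol separates the value at M06-2X/def2-TZVP from the value at ωB97M-V/def2-TZVP.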